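`CC[C@@:2]1(c2c(F)c(F)c(F)c(F)c2F)[CH2:8][C:7](=O)[O:3]1`

Begin at C2, the ring carbon that carries the substituents: an ethyl group and a pentafluorophenyl group, whose benzene ring bears fluorine at all five open positions, both positions flanking the bond to C2 among them. C2 is also bonded to the ring oxygen O3 and to the methylene carbon C8, so it holds four different groups and is a stereocentre as drawn. C8 bears two hydrogens and no other substituent. Its other neighbour, C7, is the carbonyl carbon of the lactone; it carries the exocyclic oxygen and closes the ring through O3. The reaction as drawn is `CC[C@@:2]1(c2c(F)c(F)c(F)c(F)c2F)[CH2:8][C:7](=O)[O:3]1>>CC[C:2](c1c(F)c(F)c(F)c(F)c1F)=[O:3].O=[C:7]=[CH2:8]`. As drawn, from left to right, this step is a [2+2] cycloreversion of a beta-lactone to a ketene and a carbonyl compound. The ring of the reactant has four members, running C2, C8, C7, O3 and back to C2. Two of its bonds break, C8-C2 and O3-C7, and these two stand opposite each other in the ring. The other two ring bonds remain. The ring is gone, and two molecules stand in its place. In the ketone `CC[C:2](=[O:3])c1c(F)c(F)c(F)c(F)c1F`, C2-O3 rises to a double bond, and C2 bears the ethyl and pentafluorophenyl groups with no stereocentre left there. In the ketene `[CH2:8]=[C:7]=O`, C8-C7 rises to a double bond, with C7 still bearing its oxygen and C8 its two hydrogens. No hydrogen shifts between atoms, and no bond inside the ethyl group or the pentafluorophenyl group changes. Gas phase, electronic energies, barriers from the reactant at its lowest located minimum; the geometries come from B3LYP-D3(BJ)/def2-SVP. This step's barrier reads 51.0 kcal/mol at B3LYP/def2-SVP and 50.5 kcal/mol at B3LYP-D3(BJ)/def2-SVP, a move by -0.5 kcal/mol. Among the 161 steps of its class computed alike the median move is -0.6 kcal/mol; between -1.1 kcal/mol and 0.0 kcal/mol lie eight of ten: this step lies inside that span. The barrier at B3LYP/def2-SVP with the class's median added came within 0.6 kcal/mol of the barrier at B3LYP-D3(BJ)/def2-SVP in eight of ten or more of these steps: allow for as much on a next step of the class. On this step itself 51.0 kcal/mol with the median added gives 50.4 kcal/mol, 0.1 kcal/mol from the 50.5 kcal/mol at B3LYP-D3(BJ)/def2-SVP: within that allowance.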